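`N#C[C:4]1=[CH:9][CH:5]=[CH:3]C1.FC(F)(F)[CH:2]=[O:8]>>N#C[C@:4]12C[C@H:3]([CH:5]=[CH:9]1)[C@H:2](C(F)(F)F)[O:8]2`

`C[C:4]1=[CH:9][CH:5]=[CH:3]C1.FC(F)(F)[CH:2]=[O:8]>>C[C@:4]12C[C@H:3]([CH:5]=[CH:9]1)[C@H:2](C(F)(F)F)[O:8]2`

Read from left to right, both reactions drawn here are of one class: each is a hetero-Diels-Alder reaction of a diene with a heterodienophile.

One change between the two drawings: the cyano member has a cyano group on C4, and the methyl member has a methyl group there. In both members the diene is a substituted cyclopentadiene, a five-membered ring of C4, C9, C5, C3 and one unlabelled methylene carbon, with its double bonds at C9-C4 and C3-C5. The partner is trifluoroacetaldehyde, the same molecule in both reactions, with a carbon-oxygen double bond C2-O8 and a trifluoromethyl group on C2.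

Two bonds form, the same two in both members: C3-C2 and C4-O8. None breaks as drawn. C2-O8 drops to a single bond, and so do C9-C4 and C3-C5, while C5-C9 rises to a double bond. C4 is one end of the diene, so the varied group sits directly on an atom that gains a bond. C3, the other end, carries a hydrogen.

The products are bridged bicyclic ethers: a six-membered ring of C4, O8, C2, C3, C5 and C9, spanned between C3 and C4 by the methylene carbon. In them C4 holds the varied group, O8, C9 and the methylene carbon.

For either member a barrier is the height above the separated molecules; gaps of 1.0 kcal/mol or less are left uncalled; the barriers are given in electronic energy, in the gas phase; the geometries come from B3LYP-D3(BJ)/def2-SVP for both levels.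

For the cyano member the barrier at B3LYP/def2-SVP is 18.8 kcal/mol, for the methyl member it is 10.1 kcal/mol, a gap of 8.7 kcal/mol with the methyl member as the lower.

The barriers at B3LYP-D3(BJ)/def2-SVP are 11.6 kcal/mol for the cyano member and 2.8 kcal/mol for the methyl member; the gap is 8.8 kcal/mol, and the lower barrier is the methyl member's.

Between B3LYP/def2-SVP and B3LYP-D3(BJ)/def2-SVP the two barriers move by -7.2 kcal/mol (the cyano member) and -7.3 kcal/mol (the methyl member); the gap between the two, counted as the methyl member's barrier less the cyano member's, changes from -8.7 kcal/mol to -8.8 kcal/mol, by 0.1 kcal/mol.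

Among 509 counted pairs that 516 reactions of the class form, a single barrier moves by a median of 7.2 kcal/mol, the gap of a pair by a median of 0.3 kcal/mol, signs left aside; eight of ten gaps stay within 0.8 kcal/mol; counted over the 349 pairs whose gap is called at B3LYP/def2-SVP: the same order at B3LYP-D3(BJ)/def2-SVP in 322, the other order in 2, too close to call in 25; this pair is among those counted.

When a further pair of the class is taken up, the gap at B3LYP/def2-SVP carries over to B3LYP-D3(BJ)/def2-SVP as it is, within 0.8 kcal/mol in eight cases of ten; against a gap's 0.3 kcal/mol, a barrier's own median move is 7.2 kcal/mol: twice as much or more; how true either level is lies outside these numbers.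

This pair's gap moves by 0.1 kcal/mol, within the allowance of 0.8 kcal/mol; the pair's order holds: the methyl member has the lower barrier at B3LYP/def2-SVP and at B3LYP-D3(BJ)/def2-SVP.

How often such an estimate holds was counted on some computed cases of the class; for further cases it may hold less often.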